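The forecaster had the drawn structures, the list of bonds that change, the method and the medium. No energy, no length and no bond order from the calculation was on view.

What do the structures show? The reactant `O=Cc1c[c:11]([O:6][CH2:3][CH:2]=[CH2:4])[cH:5][cH:9][cH:10]1` is a benzene ring that carries an allyl ether at C11 and an aldehyde group two ring positions away from C11. In the product `O=CC1=C[C:11](=[O:6])[C@@H:5]([CH2:4][CH:2]=[CH2:3])[CH:9]=[CH:10]1` the allyl group stands on C5, the ring carbon next to C11. C5-C4 forms and O6-C3 breaks. The allyl group is turned end for end: C3 was bonded to O6, and C4 is the atom that ends up on C5. The six atoms O6, C3, C2, C4, C5 and C11 make up the ring at the transition state, and its shape is a boat.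

How high did the forecaster set the barrier? It reasoned that the ring would have to give up its cyclic conjugation on the way to the dienone. The forecaster argued that a boat should cost more than a chair, since the two ends would eclipse each other and overlap less well. The aldehyde group was thought to sit too remote from the reacting atoms to add anything but a slight increase.

What lengths did it foresee? The forecaster pictured the carbon-oxygen bond as stretched but still some way from broken, and the new carbon-carbon bond was expected to be long. It judged that the breaking would run ahead of the forming, and it concluded that the transition state should lie midway along the path.

Now the geometry of the saddle point. The optimised structure has a C5-C4 distance of 2.26 Å at the transition state, against a C5-C4 distance of 1.57 Å at the product end of the path. The blind forecast of 2.25 Å for C5-C4 at the transition state came out 0.01 Å too short, which counts as a hit.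

The ether bond starts from an O6-C3 distance of 1.42 Å at the reactant end of the path. The saddle point shows an O6-C3 distance of 2.22 Å at the transition state. For this bond, the forecast of 1.95 Å for O6-C3 came out 0.27 Å too short.

How far have the two bonds come? A word on definitions is needed: the charges are IAO charges and the bond orders are of Wiberg's kind, in the IAO basis, at B3LYP-D3(BJ)/def2-SVP. By that measure C5-C4 has covered 37% of the way to its product bond order at the transition state, while O6-C3 has covered 75% of the way to its product bond order. The calculation also finds that on average the two forming and breaking bonds stand at 56% of their change in bond order. On where the saddle point lies, the blind forecast that the transition state would be central holds: the transition state is central.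

What remains is the height of the climb. The convention is this: unless something else is named, an energy here is a free energy (harmonic, 1 atm) at ωB97M-V/def2-TZVP on geometries from B3LYP-D3(BJ)/def2-SVP in the gas phase, and a barrier is counted from the minimum at the reactant end of the path. The product side is reached with a reaction energy in free energy (harmonic, 1 atm) between the minima at the two ends of the path at ωB97M-V/def2-TZVP//B3LYP-D3(BJ)/def2-SVP in the gas phase that comes to 10.2 kcal/mol. The boat saddle point stands at a barrier in free energy (harmonic, 1 atm) above the minimum at the reactant end of the path at ωB97M-V/def2-TZVP//B3LYP-D3(BJ)/def2-SVP in the gas phase that comes to 43.9 kcal/mol. Here the blind forecast of 37.0 kcal/mol for the barrier in free energy (harmonic, 1 atm) above the minimum at the reactant end of the path at ωB97M-V/def2-TZVP//B3LYP-D3(BJ)/def2-SVP in the gas phase came out 6.9 kcal/mol too low.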